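For the step `CC/[CH:1]=[CH:4]/[CH2:5][B:7]1OCCO1>>CC[C@H:1]([CH:4]=[CH2:5])[B:7]1OCCO1`, how far along its path does the saddle point lie, how does that go with the reaction energy, and does this step go with its class?

In the reactant, C1 bears an ethyl group and one hydrogen and is joined to C4 by a double bond. C4 bears one hydrogen and is joined on its other side to C5. C5 is a methylene carbon: it bears two hydrogens and carries B7. Its only carbon neighbour is C4, whereas C1 has the ethyl group as well as C4. Beside C5, B7 bears two oxygen atoms. Those oxygen atoms are linked by a chain of two methylene carbons, and the ring closed in this way has five atoms. That ring is the one group on boron, and it is drawn the same on both sides of the arrow.

The step drawn here, read from left to right, is a 1,3-borotropic shift of an allylboron compound.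

Four atoms take part: C1, C4, C5 and B7. One bond forms and one breaks. B7-C1 is the new bond. B7-C5 breaks. Of the two carbon-carbon bonds in the chain, C5-C4 rises to a double bond and C4-C1 drops to a single bond. No hydrogen changes its carbon, and the ethyl group stays on C1, so reactant and product are isomers.

The product can now be read from the same labels. C1 bears four different groups: the ethyl group, one hydrogen, B7 and C4. It is drawn as a stereocentre with one definite configuration. C4 still bears its one hydrogen, and it is now the inner carbon of a vinyl group. C5, with its two hydrogens, is the methylene end of that vinyl group and carries no boron. B7 keeps both oxygen atoms and its ring, and its one carbon neighbour is now C1. The boron has thus exchanged the carbon at one end of the three-carbon chain for the carbon at the other end, the one that bears the ethyl group. The question that remains is where the saddle point stands on the path between these two structures.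

A bond's progress is the share made of its change in Wiberg bond order from end to end of the path; the energies, electronic, in the gas phase, at B3LYP-D3(BJ)/def2-SVP, count from the minimum at the reactant end of the path. The step has a barrier of 42.2 kcal/mol and a reaction energy of +2.8 kcal/mol. The saddle point in numbers: B7-C1 1.82 Å (bond order 0.52) and B7-C5 1.88 Å (bond order 0.49). 52%: so far, on the mean, the two forming and breaking bonds have come at the saddle point; over 135 steps of the class, computed alike, the median is 54%, and the middle eight tenths run from 49% to 59%: this step lies inside that span. These steps split at their median reaction energy, +4.5 kcal/mol: the less uphill half has its saddle points at a median of 52%, the other half at 54%: 2 points apart, the less uphill half the less far along, but step by step the tie is weak (a correlation of +0.49 between reaction energy and progress; under +0.50): in this class the two halves do not part clearly; this step is of the less uphill half. Beside two other classes computed alike, from the most downhill on, each with its median reaction energy and the median of how far the bonds have come at its saddle points: 69 steps of the kind a 1,3-dipolar cycloaddition of a nitrile ylide to an alkyne: -89.7 kcal/mol, 17%; 44 steps of the kind an uncatalysed four-centre hydrosilylation of an imine: -28.9 kcal/mol, 46%; this step's own class, 135 steps: +4.5 kcal/mol, 54%. Eight of ten or more of the steps of this step's class keep within 5 points of its median; allow for as much on a next step of the class.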